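Question: how high is the barrier of the step below, and how does that number vary with the kind of energy, the level of theory and the medium?

In the reactant `C[S@@+:5]([CH2-:4])[CH2:7][CH2:9]c1cccc(C#N)c1`, S5 carries a methyl group, the ylide carbon C4 and the methylene carbon C7. S5 bears the formal positive charge and C4 the formal negative charge. C7 links S5 to C9, and C9 carries H9 and a benzene ring with a cyano group in the meta position.

The step is drawn as `C[S@@+:5]([CH2-:4])[CH2:7][CH2:9]c1cccc(C#N)c1>>C[S:5][CH3:4].N#Cc1cccc([CH:9]=[CH2:7])c1`. H9-C4 forms, H9-C9 and C7-S5 break, and C9-C7 rises to a double bond. At the transition state the reacting atoms form a ring of five atoms.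

The step drawn here, read from left to right, is an alpha',beta elimination of a free sulfonium ylide over five centres, the ylide carbon taking the beta hydrogen, giving an alkene and a sulfide.

The forecaster reasoned that C4 would act as a strong internal base. It expected H9 to be more acidic than an ordinary aliphatic hydrogen. It thought the cyano-bearing ring would stabilise negative character on C9. The leaving sulfonium centre should be a good nucleofuge. The forecaster expected the compact cyclic arrangement to cost energy, and it expected the neutralising of charge to pay some of that back. For the whole step, the forecaster reasoned that quenching the separated charges would release energy. It expected conjugation in the alkene to add to that gain, and it judged that the new bonds should outweigh the lost ones.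

Turning to the energies, energies are given in electronic energy at ωB97M-V/def2-TZVP//B3LYP-D3(BJ)/def2-SVP in the gas phase and a barrier is counted from the reactant at its lowest located minimum, unless something else is named. The calculation finds a 16.5 kcal/mol barrier in electronic energy above the reactant at its lowest located minimum at ωB97M-V/def2-TZVP//B3LYP-D3(BJ)/def2-SVP in the gas phase. The blind forecast of 22.0 kcal/mol for the barrier in electronic energy above the reactant at its lowest located minimum at ωB97M-V/def2-TZVP//B3LYP-D3(BJ)/def2-SVP in the gas phase came out 5.5 kcal/mol too high.

The first correction brings a 14.2 kcal/mol barrier in electronic energy with zero-point energy above the reactant at its lowest located minimum at ωB97M-V/def2-TZVP//B3LYP-D3(BJ)/def2-SVP in the gas phase. Then comes a 13.8 kcal/mol barrier in enthalpy above the reactant at its lowest located minimum at ωB97M-V/def2-TZVP//B3LYP-D3(BJ)/def2-SVP in the gas phase. The computed free energy brings a 14.6 kcal/mol barrier in free energy (harmonic, 1 atm) above the reactant at its lowest located minimum at ωB97M-V/def2-TZVP//B3LYP-D3(BJ)/def2-SVP in the gas phase.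

The treatment of low modes after Grimme gives each vibration an entropy between that of a harmonic oscillator and that of a free rotor, closer to the rotor the softer the vibration, while zero-point energy and enthalpy stay harmonic. With it, the saddle point stands at a 14.5 kcal/mol barrier in free energy (low modes after Grimme, 1 atm) above the reactant at its lowest located minimum at ωB97M-V/def2-TZVP//B3LYP-D3(BJ)/def2-SVP in the gas phase. For the other standard state, the two treatments give a 14.6 kcal/mol barrier in free energy (harmonic, 1 M) above the reactant at its lowest located minimum at ωB97M-V/def2-TZVP//B3LYP-D3(BJ)/def2-SVP in the gas phase and a 14.5 kcal/mol barrier in free energy (low modes after Grimme, 1 M) above the reactant at its lowest located minimum at ωB97M-V/def2-TZVP//B3LYP-D3(BJ)/def2-SVP in the gas phase.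

The next variable is the level of theory. Keeping the structures of the saddle point and of the minima on both sides as B3LYP-D3(BJ)/def2-SVP gave them, the barrier in electronic energy above the reactant at its lowest located minimum in the gas phase is 8.7 kcal/mol at B3LYP-D3(BJ)/def2-SVP, 12.9 kcal/mol at M06-2X/6-311+G(d,p), 15.3 kcal/mol at ωB97X-D/def2-TZVP and 16.5 kcal/mol at ωB97M-V/def2-TZVP. Set against the geometry's own level, from B3LYP-D3(BJ)/def2-SVP to M06-2X/6-311+G(d,p)//B3LYP-D3(BJ)/def2-SVP the barrier, counted from the reactant at its lowest located minimum, rises by 4.2 kcal/mol; both barriers are in electronic energy in the gas phase. In the same comparison, from B3LYP-D3(BJ)/def2-SVP to ωB97X-D/def2-TZVP//B3LYP-D3(BJ)/def2-SVP the barrier, counted from the reactant at its lowest located minimum, rises by 6.6 kcal/mol; both barriers are in electronic energy in the gas phase.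

Solvent comes last. For acetonitrile, at B3LYP-D3(BJ)/def2-SVP, in electronic energy, a conductor-like polarizable continuum model of acetonitrile in place of the gas phase moves the barrier, counted from the reactant at its lowest located minimum, by 0.9 kcal/mol: the two values count as about the same. With the second model, at B3LYP-D3(BJ)/def2-SVP, in electronic energy, the SMD (solvation model based on density) continuum model of acetonitrile in place of the gas phase raises the barrier, counted from the reactant at its lowest located minimum, by 1.3 kcal/mol. For toluene, at B3LYP-D3(BJ)/def2-SVP, in electronic energy, a conductor-like polarizable continuum model of toluene in place of the gas phase moves the barrier, counted from the reactant at its lowest located minimum, by 0.4 kcal/mol: the two values count as about the same. With the second model again, at B3LYP-D3(BJ)/def2-SVP, in electronic energy, the SMD (solvation model based on density) continuum model of toluene in place of the gas phase moves the barrier, counted from the reactant at its lowest located minimum, by 0.5 kcal/mol: the two values count as about the same.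

The step leads to a reaction energy that comes to -38.5 kcal/mol in electronic energy between the minima at the two ends of the path at ωB97M-V/def2-TZVP//B3LYP-D3(BJ)/def2-SVP in the gas phase. The geometry's own level has a reaction energy that comes to -44.9 kcal/mol in electronic energy between the minima at the two ends of the path at B3LYP-D3(BJ)/def2-SVP in the gas phase. The calculation also reaches a reaction energy that comes to -27.8 kcal/mol in electronic energy between the separate, relaxed molecules of the two sides at ωB97M-V/def2-TZVP//B3LYP-D3(BJ)/def2-SVP in the gas phase. The blind forecast of -36.0 kcal/mol for the reaction energy in electronic energy between the separate, relaxed molecules of the two sides at ωB97M-V/def2-TZVP//B3LYP-D3(BJ)/def2-SVP in the gas phase came out 8.2 kcal/mol too low.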